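`C[N+:2]([C-:6](c1cc(F)cc(F)c1)[CH:1]=[CH2:9])=[CH2:3]>>C[N:2]1[C:6](c2cc(F)cc(F)c2)=[CH:1][CH2:9][CH2:3]1`

`C[N+:2]([C-:6](c1ccccc1F)[CH:1]=[CH2:9])=[CH2:3]>>C[N:2]1[C:6](c2ccccc2F)=[CH:1][CH2:9][CH2:3]1`

As drawn, from left to right, either reaction is a 1,5-electrocyclisation of a C-vinyl azomethine ylide.

The reacting chain is the same in both reactions: a nitrogen, N2, carrying a methyl group, with a double bond to the methylene carbon C3 and a single bond to C6, and a vinyl group, C1 and C9, on C6. As drawn, N2 carries the plus charge and C6 the minus charge. The one new bond is C3-C9, between the two methylene ends of the chain. No bond breaks outright. N2-C3 drops to a single bond, C1-C9 drops to a single bond, and C6-C1 rises to a double bond, so the charges are gone in the product. Each product is a neutral five-membered ring with one nitrogen and one carbon-carbon double bond. Around that ring run N2, C6, C1, C9 and C3; the methyl group stays on N2 and the aryl group stays on C6. That aryl group is the one thing changed from member to member. C6 takes on no new neighbour, and C3 and C9, the ends of the new bond, each lie two bonds from it. In the 3,5-difluorophenyl member the two fluorines stand at the two meta positions of the aryl ring; in the 2-fluorophenyl member the one fluorine stands ortho, on the ring carbon beside the point of attachment.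

Gaps of 1.0 kcal/mol or less are left uncalled; each structure is the one optimised in the gas phase, with the solvent model added by a single-point calculation; both members' barriers are counted from the reactant at its lowest located minimum; the barriers are given in electronic energy, all of them at B3LYP-D3(BJ)/def2-SVP.

The 3,5-difluorophenyl member's barrier stands at 10.7 kcal/mol and the 2-fluorophenyl member's at 12.0 kcal/mol in the gas phase, a gap of 1.3 kcal/mol with the 3,5-difluorophenyl member as the lower.

The 3,5-difluorophenyl member comes to a barrier of 11.0 kcal/mol in a conductor-like polarizable continuum model of acetonitrile, the 2-fluorophenyl member to one of 11.8 kcal/mol, a gap of 0.8 kcal/mol: too close to call.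

Going from the gas phase to the conductor-like model of acetonitrile, the barrier of the 3,5-difluorophenyl member moves by +0.3 kcal/mol, that of the 2-fluorophenyl member by -0.2 kcal/mol; with its sign, as the 2-fluorophenyl member's barrier less the 3,5-difluorophenyl member's, the gap reads +1.3 kcal/mol and then +0.8 kcal/mol: a move of 0.5 kcal/mol.

Among 123 counted pairs that 79 reactions of the class form, a barrier's move has a median size of 0.3 kcal/mol, a gap's move one of 0.2 kcal/mol, and eight of ten gaps move by no more than 1.0 kcal/mol; the order that is called in the gas phase, in 61 pairs, stands in the conductor-like model of acetonitrile in 44, is turned round in none and is too close to call in 17; this pair is among those counted.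

Turning to a further pair of the class, carry the gap over from the gas phase to the conductor-like model of acetonitrile unchanged and allow 1.0 kcal/mol, which covers eight cases of ten; the barriers themselves move somewhat further: 0.3 kcal/mol in the median against 0.2 kcal/mol, less than twice as far; how true the continuum model is lies outside these numbers.

This pair's gap moves by 0.5 kcal/mol, within the allowance of 1.0 kcal/mol; the 3,5-difluorophenyl member has the lower barrier in the gas phase; in the conductor-like model of acetonitrile the two are too close to call.

How often such an estimate holds was counted on some computed cases of the class; for further cases it may hold less often.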